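One group changes, and only one. The cyanomethyl member is `CO[C:8]1=[CH:4][C:1](=O)[C@H:2]1CC#N`, and the trifluoromethoxy member is `CO[C:8]1=[CH:4][C:1](=O)[C@H:2]1OC(F)(F)F`. Both are four-membered rings. The methoxy group on C8 and the carbonyl oxygen on C1 are common to both.

Now I write out the step for the cyanomethyl member: `CO[C:8]1=[CH:4][C:1](=O)[C@H:2]1CC#N>>CO/[C:8]([CH:4]=[C:1]=O)=[CH:2]\CC#N`. The trifluoromethoxy member does the same thing at the same atoms. The ring opens. C1-C2 breaks. C8-C2 rises to a double bond. C1-C4 rises to a double bond. C4-C8 drops to a single bond. The varied group stands on C2, one end of the breaking bond, so the change sits directly on an atom that loses a bond.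

I have four questions. What does the swap do to the barrier? Where does each transition state stand on the path? What charge sits on C2, the atom with the group? Where does each step end?

I need energies now, and I fix the convention: energies are given in electronic energy at ωB97M-V/def2-TZVP//B3LYP-D3(BJ)/def2-SVP in the gas phase, unless something else is named, and a barrier is counted from the reactant at its lowest located minimum. I take the barrier next. Going from the cyanomethyl member to the trifluoromethoxy member lowers the barrier in electronic energy above the reactant at its lowest located minimum at ωB97M-V/def2-TZVP//B3LYP-D3(BJ)/def2-SVP in the gas phase by 1.2 kcal/mol, from 26.7 kcal/mol to 25.5 kcal/mol.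

I move on to the two transition states, and I fix the scheme for them: bond orders are Wiberg bond orders in the IAO basis and charges are IAO charges, at B3LYP-D3(BJ)/def2-SVP. I place each one on its path. The transition state of the cyanomethyl member is central, and the transition state of the trifluoromethoxy member is late.

Next I go to the breaking bond, C1-C2, and I take its two ends one at a time. The end that carries the group is C2. At that atom, the charge on C2 at the transition state of the trifluoromethoxy member, -0.09 e, is more positive than that at the transition state of the cyanomethyl member, -0.26 e.

The other end is C1, the carbonyl carbon. There, the charge on C1 at the transition state of the cyanomethyl member, 0.41 e, and that at the transition state of the trifluoromethoxy member, 0.40 e, are about the same.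

I turn to the end of the step, the open chain in each member. The reaction energy in electronic energy between the separate, relaxed molecules of the two sides at ωB97M-V/def2-TZVP//B3LYP-D3(BJ)/def2-SVP in the gas phase for the cyanomethyl member, 7.0 kcal/mol, and that for the trifluoromethoxy member, 6.3 kcal/mol, are about the same.

One check remains, on the energies at the level of the geometries themselves. The barrier in electronic energy above the reactant at its lowest located minimum at B3LYP-D3(BJ)/def2-SVP in the gas phase for the trifluoromethoxy member, 22.1 kcal/mol, is lower than that for the cyanomethyl member, 23.3 kcal/mol.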